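`Fc1c(F)c(F)c(CC[S@@H+:2][SiH2-:7])c(F)c1F>>Fc1c(F)c(F)c(CC[S:2][SiH3:7])c(F)c1F`

`COc1cccc(CC[S@@H+:2][SiH2-:7])c1>>COc1cccc(CC[S:2][SiH3:7])c1`

Read from left to right, both reactions drawn here are of one class: each is a shift of a hydrogen from sulfur to silicon in the Lewis adduct of a silylene with a single thiol molecule, the second half of the insertion into the S-H bond, computed in the gas phase.

The single change between the two structures is the aryl ring. The pentafluorophenyl member has fluorine on all five ring carbons that are free of the chain; the 3-methoxyphenyl member has one methoxy group, meta to the chain, and hydrogen on the other four free ring carbons. The rest of the drawing is the same in both. Each reactant has a sulfur, S2, with three bonds and a formal positive charge: one to H2, one to a methylene carbon of a two-carbon chain, one to Si7. Si7 carries two hydrogens of its own and a formal negative charge. The other methylene carbon of the chain joins the ring. In both reactions Si7-H2 forms and S2-H2 breaks, so H2 ends up on Si7. Si7-S2 is drawn as a single bond on both sides. The changed group sits on no atom that gains or loses a bond, and on no atom next to one: two methylene carbons stand between the ring and S2. Each product is a neutral silyl sulfide: S2 has two bonds, one to the chain and one to Si7, and Si7 carries three hydrogens, the former H2 among them. The aryl ring of each member stays on the chain of its product.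

For either member a barrier is the height above the reactant at its lowest located minimum; both levels use one set of geometries, optimised at B3LYP-D3(BJ)/def2-SVP; gaps of 1.0 kcal/mol or less are left uncalled; the barriers are given in electronic energy, in the gas phase.

At B3LYP-D3(BJ)/def2-SVP one finds a barrier of 15.3 kcal/mol for the pentafluorophenyl member and of 16.1 kcal/mol for the 3-methoxyphenyl member; at 0.8 kcal/mol apart the two are too close to call.

At ωB97M-V/def2-TZVP the calculation gives 18.8 kcal/mol for the pentafluorophenyl member and 20.7 kcal/mol for the 3-methoxyphenyl member; between the two lies a gap of 1.9 kcal/mol, the pentafluorophenyl member being the lower.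

From B3LYP-D3(BJ)/def2-SVP to ωB97M-V/def2-TZVP the pentafluorophenyl member's barrier moves by +3.5 kcal/mol and the 3-methoxyphenyl member's by +4.6 kcal/mol; the 3-methoxyphenyl member's barrier less the pentafluorophenyl member's makes a gap of +0.8 kcal/mol before the change and of +1.9 kcal/mol after, a move of 1.1 kcal/mol.

Across 123 counted pairs of 117 reactions in this class, 3.8 kcal/mol is the median size of a barrier's move and 0.5 kcal/mol that of a gap's; eight of ten gaps move by 0.9 kcal/mol or less; of the 50 pairs with a called gap at B3LYP-D3(BJ)/def2-SVP the order is the same at ωB97M-V/def2-TZVP for 42, the other way round for none and too close to call for 8; the class's count takes in this pair too.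

With a further pair of the class in view, the gap at B3LYP-D3(BJ)/def2-SVP carries over to ωB97M-V/def2-TZVP as it is, within 0.9 kcal/mol in eight cases of ten; a barrier by itself moves by 3.8 kcal/mol in the median, at least twice as far as a gap (0.5 kcal/mol); the 0.9 kcal/mol comes from the spread of the gaps' moves and says nothing of the error of either level.

For this pair the gap's move is 1.1 kcal/mol: beyond the 0.9 kcal/mol that covers eight cases of ten; at B3LYP-D3(BJ)/def2-SVP the two are too close to call; at ωB97M-V/def2-TZVP the pentafluorophenyl member has the lower barrier.

How often such an estimate holds was counted on some computed cases of the class; for further cases it may hold less often.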